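`C[C:7]#[N+:9][CH2-:3].O=[N+]([O-])/[CH:5]=[CH:8]/C1CC1`

With C7-C5 and C3-C8 to be made and C5-C8 to drop to a single bond, what stands on each side of `C[C:7]#[N+:9][CH2-:3].O=[N+]([O-])/[CH:5]=[CH:8]/C1CC1>>C[C:7]1=[N:9][CH2:3][C@@H:8](C2CC2)[C@@H:5]1[N+](=O)[O-]`? The step drawn here, read from left to right, is a 1,3-dipolar cycloaddition of a nitrile ylide to an alkene. Each of the two new bonds joins an end of the ylide to an end of the alkene, and no bond breaks outright. The carbon-nitrogen triple bond between C7 and N9 becomes a double bond. On the left, `[CH2-:3][N+:9]#[C:7]C` is the nitrile ylide: C7 carries a methyl group, N9 carries a formal positive charge, and C3 is a methylene end with a formal negative charge. Its partner `O=[N+]([O-])/[CH:5]=[CH:8]/C1CC1` is the alkene: C5 bears a nitro group, C8 bears a cyclopropyl group, each of the two carbons has one hydrogen, and the two groups are drawn trans across the double bond. On the right, `C[C:7]1=[N:9][CH2:3][C@@H:8](C2CC2)[C@@H:5]1[N+](=O)[O-]` is one molecule built on a five-membered ring with one nitrogen atom in it. N9 and C3 carry no formal charge there, and C5 and C8 are drawn as stereocentres. The energies are electronic, in the gas phase; each reaction energy is taken between the separate, relaxed molecules of the two sides; both levels are run on one set of geometries, from B3LYP-D3(BJ)/def2-SVP. This step's reaction energy reads -61.4 kcal/mol at B3LYP/def2-SVP and -69.8 kcal/mol at B3LYP-D3(BJ)/def2-SVP; that is a shift of -8.4 kcal/mol. In this class, with 262 steps counted, the median shift is -7.4 kcal/mol and eight of ten fall between -9.0 kcal/mol and -6.1 kcal/mol; this step is among those counted and lies inside that span. Given a further step of the class, its reaction energy at B3LYP/def2-SVP less 7.4 kcal/mol stands for the one at B3LYP-D3(BJ)/def2-SVP, allowing 1.6 kcal/mol (how far that span reaches from its median); the margin tells how well the one level can stand in for the other in this class, not how accurate either is. On this step: -61.4 kcal/mol less 7.4 kcal/mol gives -68.8 kcal/mol; the calculation at B3LYP-D3(BJ)/def2-SVP has -69.8 kcal/mol, a gap of 1.0 kcal/mol, inside the margin. This step's reaction energy is better taken from ωB97M-V/def2-TZVP, which on the same geometries gives -76.8 kcal/mol.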